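`CC(=O)[C:8]1=[C:10](C(C)(C)C)[O:4][C:1](=[O:6])[C:7]1=[O:5]>>CC(=O)[C:8]([C:10](C(C)(C)C)=[O:4])=[C:7]=[O:5].[C-:1]#[O+:6]`

`CC(C)(C)[C:10]1=[C:8](c2ccncc2)[C:7](=[O:5])[C:1](=[O:6])[O:4]1>>CC(C)(C)[C:10]([C:8](c1ccncc1)=[C:7]=[O:5])=[O:4].[C-:1]#[O+:6]`

One class holds both reactions shown: taken from left to right as drawn, either one is a loss of carbon monoxide from a furan-2,3-dione to an alpha-oxoketene.

The single change between the two structures is the group on C8: an acetyl group in the acetyl member, a 4-pyridyl group in the 4-pyridyl member. The left-hand side of each reaction is one molecule with a five-membered ring. That ring runs through O4, C1, C7, C8 and C10, with O6 as a carbonyl oxygen on C1, O5 as a carbonyl oxygen on C7, and a double bond between C8 and C10. The right-hand side of each reaction is two separate molecules: carbon monoxide, made up of C1 and O6, and an open-chain alpha-oxoketene. The bond changes are the same in both members. O4-C1 breaks and C1-C7 breaks; with these two bonds gone, the ring is open and C1 belongs to carbon monoxide. O4-C10 rises to a double bond, and C10 carries O4 as a ketone oxygen. C7-C8 rises to a double bond, and C8, C7 and O5 make up the ketene unit. C8-C10 drops to a single bond. C1-O6 rises to a triple bond, drawn with a formal negative charge on C1 and a formal positive charge on O6. The varied group sits directly on C8, an atom whose bonds change, on each side of each reaction. The atom attached to C8 is the carbonyl carbon of the acetyl group in the acetyl member, and the ring carbon opposite the pyridine nitrogen in the 4-pyridyl member.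

The reaction energies compared come from the single level B3LYP-D3(BJ)/def2-SVP, for the gas phase; lower means further towards the negative; at 1.0 kcal/mol or less apart, two reaction energies are too close to call; the four numbers rest on the structures optimised at B3LYP-D3(BJ)/def2-SVP, on which the harmonic frequencies are computed at the same level; one definition serves both members: right-hand side less left-hand side, taken between the separate, relaxed molecules of the two sides; free energy is meant at 298.15 K, with each molecule as an ideal gas at 1 atm; two product molecules have more free motion than the one reactant had, and only the free energy counts that gain of entropy.

In electronic energy the reaction energy of the acetyl member is 20.8 kcal/mol and that of the 4-pyridyl member 22.0 kcal/mol: a difference of 1.2 kcal/mol, and the acetyl member lies lower.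

The reaction energies in free energy are 5.2 kcal/mol (the acetyl member) and 7.0 kcal/mol (the 4-pyridyl member): the acetyl member is lower in reaction energy by 1.8 kcal/mol.

The difference, the 4-pyridyl member's reaction energy less the acetyl member's, is itself a reaction energy: that of a formal exchange, the 4-pyridyl member's reaction run forwards and the acetyl member's run backwards.

The acetyl member's reaction energy shifts by -15.6 kcal/mol between electronic energy and free energy; the 4-pyridyl member's shifts by -15.0 kcal/mol; the difference was +1.2 kcal/mol and becomes +1.8 kcal/mol: a change of 0.6 kcal/mol.

Within the class (341 counted pairs from 235 reactions), 0.3 kcal/mol is the median size of a difference's change, 15.7 kcal/mol that of a reaction energy's shift; in eight pairs out of ten the change is 0.6 kcal/mol or less; a lower member can be named in electronic energy in 196 pairs: in free energy the same member is lower in 188, the other in none, and the call is too close in 8; this pair was itself counted.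

If the pair is a new one of this class, carry the difference in electronic energy over unchanged; eight times out of ten the difference in free energy lies within 0.6 kcal/mol of that; the lower member stays the lower in 188 of 196 pairs that can be ranked; for a single reaction energy the median shift is 15.7 kcal/mol, two times the difference's 0.3 kcal/mol or more; the accuracy of the harmonic treatment is not what these counts test.

This pair's own difference changes by 0.6 kcal/mol between the two settings, within the rule's 0.6 kcal/mol; the acetyl member stays the lower member, in electronic energy and in free energy.

How often such an estimate holds was counted on some computed cases of the class; for further cases it may hold less often.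

On the same geometries the more reliable ωB97M-V/def2-TZVP gives electronic reaction energies of +12.4 kcal/mol for the acetyl member and +16.0 kcal/mol for the 4-pyridyl member. In free energy that makes -3.2 kcal/mol for the acetyl member, which is downhill, not uphill.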